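Groups beside the moving bond first. In both drawings a benzene ring carrying one fluorine hangs by a single bond from the five-membered ring of a fused bicycle, and that bond is the axis to watch. Here they are: `O=C1Nc2ccccc2/C1=C\c1c2cccc[n:1]2[c:4](-[c:5]2[cH:2]ccc[c:3]2[F:7])[n:6]1`, case A, and `O=C(O)c1c[cH:12][c:13](-[c:9]2[c:8]3[cH:10]cncc3n(C(=O)c3c(Cl)cccc3C(F)(F)F)[n:15]2)[c:14](F)c1`, case B. In each the step is a biaryl-type turn through the plane. What is alike at the axis: on the bicycle side one flanking atom is a bare ring nitrogen and the other is a fusion atom, and on the benzene side one flanking carbon has fluorine and the other has hydrogen. What differs there: C4 has two ring nitrogens as neighbours, whereas C9 has one ring nitrogen and one ring carbon, and the fusion atom is a nitrogen in case A and a carbon in case B. The source of both energies and geometries is a neural network potential named OrbMol v2.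

Case A first, with the labels in hand. Its five-membered ring shares an edge at N1 with a six-membered ring, and the carbon bonded to N1 in that six-membered ring carries a hydrogen. Of the four atoms beside the axis of case A, N1 belongs to a fused ring, N6 is bare, C3 bears a fluorine and C2 bears a hydrogen. Now sketch both rings in one plane and read off who faces whom. Going through the plane brings C3 of case A past N6 and C2 past N1. At the start the twist about C5-C4 of case A is about 50°, at the saddle point 0°, at the end about 50°. The zero is the starting form, in gas-phase electronic energy. The path passes over a saddle point 7.3 kcal/mol above the start for case A. One starting conformer of each molecule was followed. At the saddle point, where C3 of case A meets N6, F7···N6 is down to 2.62 Å. The end minus the start of case A comes to 0.0 kcal/mol, and the two count as level. The potential stands in for ωB97M-V with def2-TZVPD.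

Same drill for case B. Its five-membered ring holds two bonded nitrogens, N15 and the one carrying the acyl group, and it is fused to a six-membered ring with one nitrogen; the carbon bonded to C8 in that ring carries H10. Of the four atoms beside the axis of case B, N15 is bare, C8 belongs to a fused ring, C12 bears a hydrogen and C14 bears a fluorine. Going through the plane brings C8 of case B past C12 and N15 past C14. The twist about C9-C13 of case B reads 0° in the transition structure, against about 45° at the start and about 45° at the end. Going over takes a barrier of 2.3 kcal/mol for case B. At the saddle point, where C8 of case B meets C12, H10···H12 is down to 1.90 Å. Each molecule has a single computed transition state here, and others may exist. The end minus the start of case B comes to 0.0 kcal/mol, and the two count as level. The barrier of case A is 5.0 kcal/mol higher than that of case B. Now the rest of each drawing: case A carries a benzene-fused lactam on the far side of its five-membered ring, while case B carries a carboxylic acid on its benzene ring and, at the ring nitrogen bonded to N15, a benzoyl group with chlorine and trifluoromethyl on it. These molecules differ in more than the groups beside the axis.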